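Bonds to make and break, by label, in `C[CH:5](O)[NH:8][C:6](C)(N)[CH3:1]>>C/[C:5](O)=[NH+:8]\[C-:6](C)N.[CH4:1]`: C1-H5 is made, while C6-C1 and C5-H5 are broken. A carbon-hydrogen bond forms, a carbon-carbon bond breaks, a carbon-hydrogen bond breaks and a carbon-nitrogen single bond becomes a double bond: this pattern the step shares with the other members of its class, steps that start from one molecule, all from two public data sets, all recomputed at one level. In the steps of one class the same bonds change and the same ones share an atom; the members have at most 10 non-hydrogen atoms.

The reactant is one open-chain molecule in which the nitrogen N8, bearing one hydrogen, joins the two carbons C5 and C6. C5 carries a methyl group, a hydroxyl group and the hydrogen H5. C6 carries an amino group and two methyl groups, and the carbon of one of these methyl groups is C1. H5 and C1 therefore stand on the two carbons flanking N8, one on each side. The new bond C1-H5 links these two positions, and C6-C1 and C5-H5 are lost in the same step. Two molecules come out of one. The first is methane, built from C1, its three hydrogens and H5. The second is neutral overall and carries two formal charges. In it, C5 has a double bond to the nitrogen, N8 bears the formal positive charge, and C6, now down to three bonds, bears the formal negative charge.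

In this class one molecule passes through the saddle point; its barriers here are measured from the minimum at the reactant end of the path, at B3LYP-D3(BJ)/def2-SVP, gas phase, on that level's own geometries and harmonic frequencies. A barrier with zero-point energy is the electronic barrier plus the change in the energy that vibrations retain at absolute zero. In electronic energy the barrier is 69.5 kcal/mol, with zero-point energy 63.1 kcal/mol: this step's correction comes to -6.4 kcal/mol. Among 69 steps of this class the correction runs from -6.5 kcal/mol to -4.4 kcal/mol in four cases of five, with -5.8 kcal/mol as its median; the step told here lies inside that range. To estimate a further step of this class, take 5.8 kcal/mol off its electronic barrier and expect to be within 1.4 kcal/mol, as for at least four in five counted steps. What the median correction gives here, 63.7 kcal/mol, misses the computed 63.1 kcal/mol by 0.6 kcal/mol: inside the margin. B3LYP-D3(BJ)/def2-SVP puts this step's electronic barrier too low: on the same geometries ωB97M-V/def2-TZVP gives 79.1 kcal/mol.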